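What do the drawn structures alone say? In `CO[C:7]1=[CH:1][CH:6]=[CH:9]C1` a methoxy group sits on C7, one end of the four-carbon chain C7, C1, C6, C9 inside a five-membered ring; C9 carries only hydrogen. In `O=[N+]([O-])[CH:8]=[CH2:5]` the nitro group sits on C8, and C5 is a plain methylene end. The product `CO[C@@:7]12C[C@@H:9]([CH:6]=[CH:1]1)[C@H:8]([N+](=O)[O-])[CH2:5]2` shows what must happen: C7-C5 forms, C9-C8 forms, C1-C6 rises to a double bond, and each of C7-C1, C6-C9 and C5-C8 drops to a single bond. The reacting atoms close a ring of six at the transition state, and the path treated is the exo one.

How high should the climb be? The forecaster reasoned that the methoxy group pushes electron density into the diene and that the nitro group pulls density out of the alkene. It reasoned that the two partners are therefore well paired and, mistakenly, that the ends are joined in the suitable orientation; polarity would pair the nucleophilic diene end C9 with the electrophilic C5, not with C8 as drawn. The forecaster thought the ring keeps the diene ready in the shape it needs, so the barrier should be low. The energy released was expected to be large, since the forecaster argued that two pi bonds are traded for two sigma bonds.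

Before any number, what has to be fixed is the convention: the level is ωB97M-V/def2-TZVP//B3LYP-D3(BJ)/def2-SVP in the gas phase and the energies are given in electronic energy, unless something else is named; a barrier is counted from the separated molecules. On that footing the calculation gives a barrier of 12.9 kcal/mol in electronic energy above the separated molecules at ωB97M-V/def2-TZVP//B3LYP-D3(BJ)/def2-SVP in the gas phase. On the height of the saddle point, the blind forecast of 13.0 kcal/mol for the barrier in electronic energy above the separated molecules at ωB97M-V/def2-TZVP//B3LYP-D3(BJ)/def2-SVP in the gas phase came out 0.1 kcal/mol too high, which counts as a hit. The far side of the step lies at a reaction energy of -31.2 kcal/mol in electronic energy between the separate, relaxed molecules of the two sides at ωB97M-V/def2-TZVP//B3LYP-D3(BJ)/def2-SVP in the gas phase. The blind forecast of -30.0 kcal/mol for the reaction energy in electronic energy between the separate, relaxed molecules of the two sides at ωB97M-V/def2-TZVP//B3LYP-D3(BJ)/def2-SVP in the gas phase came out 1.2 kcal/mol too high, which counts as a hit.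

Is that the only barrier one can quote for this saddle point? The kind of energy comes next. With vibrations in their ground state included, one finds a barrier of 14.8 kcal/mol in electronic energy with zero-point energy above the separated molecules at ωB97M-V/def2-TZVP//B3LYP-D3(BJ)/def2-SVP in the gas phase. Thermal terms lead to a barrier of 13.9 kcal/mol in enthalpy above the separated molecules at ωB97M-V/def2-TZVP//B3LYP-D3(BJ)/def2-SVP in the gas phase. The harmonic free energy is a barrier of 28.3 kcal/mol in free energy (harmonic, 1 atm) above the separated molecules at ωB97M-V/def2-TZVP//B3LYP-D3(BJ)/def2-SVP in the gas phase. What about soft vibrations? In the treatment after Grimme each vibration's entropy is placed between that of a harmonic oscillator and that of a free rotor, closer to the rotor the softer the vibration, while zero-point energy and enthalpy stay harmonic. Treated so, the saddle point has a barrier of 28.6 kcal/mol in free energy (low modes after Grimme, 1 atm) above the separated molecules at ωB97M-V/def2-TZVP//B3LYP-D3(BJ)/def2-SVP in the gas phase. Changing the standard state leaves a barrier of 26.7 kcal/mol in free energy (low modes after Grimme, 1 M) above the separated molecules at ωB97M-V/def2-TZVP//B3LYP-D3(BJ)/def2-SVP in the gas phase.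

From where else can one count? The two partners form a complex, and from it the calculation finds a barrier of 15.9 kcal/mol in electronic energy above the complex of the two partners at ωB97M-V/def2-TZVP//B3LYP-D3(BJ)/def2-SVP in the gas phase.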